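For the step `Br[C:4]([CH:9]=[CH2:5])=[CH2:8].CC1(C)CC(C)(C)[C:7]1=[S:2]>>CC1(C)CC(C)(C)[C:7]12[CH2:5][CH:9]=[C:4](Br)[CH2:8][S:2]2`, which bonds change, and where does its barrier stand among the steps of its class? Two bonds have to be made, C5-C7 and C8-S2. As drawn, from left to right, this step is a hetero-Diels-Alder reaction of a diene with a thiocarbonyl compound. The diene is `Br[C:4]([CH:9]=[CH2:5])=[CH2:8]`: C8 and C5 are its two methylene ends, C4 and C9 are its inner carbons, C4 bears the bromine and C9 bears one hydrogen. The thiocarbonyl compound is `CC1(C)CC(C)(C)[C:7]1=[S:2]`: S2 is double-bonded to C7, and C7 is a member of a four-membered carbon ring. Its two neighbours in that ring each bear two methyl groups, and the remaining ring atom is a methylene carbon. C7-S2 drops to a single bond. C5-C9 and C4-C8 each drop to a single bond, and C9-C4 rises to a double bond. The product `CC1(C)CC(C)(C)[C:7]12[CH2:5][CH:9]=[C:4](Br)[CH2:8][S:2]2` holds a new six-membered ring of C7, C5, C9, C4, C8 and S2, with C7 as the spiro centre shared with the four-membered ring. C4 now bears the bromine on the new double bond to C9. Geometries from B3LYP-D3(BJ)/def2-SVP; on them electronic energies in the gas phase, barriers from the separated molecules. Between B3LYP/def2-SVP and B3LYP-D3(BJ)/def2-SVP this step's barrier moves by -12.0 kcal/mol: from 25.5 kcal/mol to 13.5 kcal/mol. In its class 148 steps are computed alike, median move -12.4 kcal/mol; the middle eight tenths reach from -14.7 kcal/mol to -9.6 kcal/mol: this step lies inside that span. For a next step of this class computed alike, add the class's median to its barrier at B3LYP/def2-SVP and allow 2.8 kcal/mol either way for the barrier at B3LYP-D3(BJ)/def2-SVP: in eight of ten cases or more a counted step stayed within the allowance. With no median added, this step's two barriers, 25.5 kcal/mol and 13.5 kcal/mol, are 12.0 kcal/mol apart; the median puts the sum at 13.1 kcal/mol, a distance of 0.4 kcal/mol: within the allowance. This step is one of the 148 steps counted.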